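Which groups sit on the reacting atoms of `C[BH-:1](C)[N+:3](C)=[C:5]1CCC1>>C[B:1](C)[N:3](C)[CH:5]1CCC1`? B1 carries two methyl groups and H1, and it bears a formal negative charge. N3, bonded to B1, carries one methyl group and bears a formal positive charge. C5 is double-bonded to N3 and belongs to a four-membered ring, whose other three members are methylene groups.

As drawn, from left to right, this step is a hydride shift from boron to carbon in the Lewis adduct of a borane and an imine. The step starts from the Lewis adduct of the borane and the imine, and the B-N bond stays; the saddle point and the path are computed here for that adduct alone, in the gas phase.

Which bonds change between these atoms? B1-H1 breaks and H1-C5 forms, with H1 passing from B1 to C5. C5-N3 drops to a single bond.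

What is new in the product? C5 now bears the former H1 and has four single bonds. B1 has three bonded neighbours, and B1 and N3 are both neutral.

The geometries come from B3LYP-D3(BJ)/def2-SVP; the barriers, electronic energies in the gas phase, count from the reactant at its lowest located minimum.

The barrier of this step: 27.9 kcal/mol at M06-2X/def2-TZVP; 27.2 kcal/mol at ωB97M-V/def2-TZVP; the move, -0.7 kcal/mol.

The class's own record, 108 steps computed alike: a median move of -0.5 kcal/mol, eight of ten from -0.9 kcal/mol to +0.3 kcal/mol: this step lies inside that span.

At -0.5 kcal/mol the class's median move adds little, so the allowance matters most; the ωB97M-V/def2-TZVP barrier of a next step computed alike is estimated from its M06-2X/def2-TZVP barrier by adding the class's median, and 0.8 kcal/mol is the allowance: eight of ten or more of the counted steps lay inside.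

If nothing is added, this step's barrier at M06-2X/def2-TZVP is 0.7 kcal/mol off the one at ωB97M-V/def2-TZVP; the sum with the median is 27.4 kcal/mol, 0.2 kcal/mol the distance left: within the allowance.

This step is itself among the 108 steps counted.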